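Look at the reactant, `[H]/[N:4]=[C:9](\N)[C:7](C)(N)[C:3](=O)O`, and see what sits on the reacting atoms. C7 carries a methyl group, an amino group, the carboxyl carbon C3 and the amidine carbon C9. C9 bears an amino group of its own and is double-bonded to N4, which holds one hydrogen. Now compare the product, `C/[C:7](N)=[C:9](\N)[NH:4][C:3](=O)O`. What has changed? N4-C3 forms and C3-C7 breaks. C9-C7 rises to a double bond, and N4-C9 drops to a single bond. The carboxyl group sits on carbon in one picture and on nitrogen in the other, and the reacting atoms C3, C7, C9 and N4 make a ring of four atoms at the saddle point.

What would you guess from the structures alone? The forecaster reasoned that a four-centre shift of a trigonal carbon, with nothing outside to help, should be costly. It reasoned that the amino group on C7 could support the emerging alkene and that the carbonyl on C3 could take up density from N4, so the cost should be softened. The forecaster thought that the amino group's donation would make the bond from C7 to the carboxyl carbon easy to stretch. It expected both bonds to be stretched by a like amount, and it reasoned that such a stretch would cost the carbon-carbon bond the greater share of its bond order.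

The saddle point and the energies are the RGD1 data set's: electronic energies at B3LYP-D3/TZVP in the gas phase, each side as the set optimised it. The set assigned the saddle point to this reaction with a trained classifier and reports no path followed from it at a DFT level. Bond orders (Wiberg, IAO basis) and IAO charges are ours, at B3LYP-D3(BJ)/def2-SVP on the set's geometries.

How long are the two bonds in the ring? The calculation gives lengths of 1.49 Å for N4-C3 and 2.04 Å for C3-C7 at the transition state. On the new bond: the forecast of 1.95 Å for N4-C3 came out 0.46 Å too long. On the bond to C7: the forecast of 2.10 Å for C3-C7 came out 0.06 Å too long, which counts as a hit. How far has each come? In shares of bond order, N4-C3 has made 75% of its change in bond order, and C3-C7 has made 54% of its change in bond order. On the two changing bonds: the blind forecast that C3-C7 would be further along than N4-C3 at the transition state does not hold: at the transition state, N4-C3 is further along than C3-C7. On where the saddle point stands, this is a late transition state.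

How high is it? The calculation gives a 51.4 kcal/mol barrier above the reactant. On that height: the blind forecast of 38.0 kcal/mol for the barrier came out 13.4 kcal/mol too low. Setting the two sides against each other, you find a -1.3 kcal/mol reaction energy. For the way back the calculation gives a reverse barrier above the product that comes to 52.7 kcal/mol.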